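The forecaster thought of one stabilised carbon radical and one electron-poor alkene. We write the pair on the board: `C(CCCCC[C@@H]1OC(c2cccc[c:5]2[CH:8]1)=O)CC.N#C[CH:3]=[CH2:2]>>[C@H]1(CCCCCCCC)[C@H:8]([CH2:2][CH:3]C#N)[c:5]2ccccc2C(=O)O1`. The change drawn is an addition of a carbon radical to an alkene that bears an acceptor group. We read one new bond off the drawing, C8-C2, joining the substrate to the acrylonitrile.

The forecaster reasoned that C8 was a secondary benzylic radical in the six-membered lactone ring, conjugated with the arene through C5. It expected attack at the unsubstituted terminal carbon C2, and it expected the new radical at C3 to be stabilised by the cyano group. The forecaster argued that delocalisation into the ring should make C8 fairly unreactive. It reasoned that much of that stabilisation would be lost as the sigma bond formed, so the step should be only moderately exothermic. The barrier should then be higher than for a simple alkyl radical. The forecaster thought that a polar match should help, because the radical should have some nucleophilic character and the cyano group should lower the alkene acceptor orbital. It judged that the ester group on the arene would slightly weaken this donor character. It assumed that the alkene could approach opposite the octyl chain, and it expected only a small penalty at the terminal carbon. The forecaster reasoned that partners in contact would have paid most of the entropy cost, though their contacts would be partly given up. It pictured an enthalpic rise plus a further part from the remaining loss of soft motions, and it inferred a free energy barrier from the two. It reasoned that a stabilised radical and a moderately exothermic step should put the transition state a little later than for reactive alkyl radicals, and it expected the structure to be early all the same. From that it inferred a length for the forming C8-C2 bond.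

Now we turn to the calculation. A neural network potential named OrbMol v2 gave both energies and geometries. For what comes next, the scale is gas-phase free energy (Grimme's treatment of low modes, at 298 K and 1 atm), from the two partners' complex.

How high is the step? The calculation gives a 15.1 kcal/mol barrier. The blind forecast of 12.0 kcal/mol for the barrier came out 3.1 kcal/mol too low. On the energy side of the board we add a reaction energy that comes to -8.6 kcal/mol from the first minimum to the last. The start is one located arrangement of the partners, in one conformer, which need not be the lowest.

Now we look at the two bonds that flank the new one. The alkene bond of the acrylonitrile shows C2-C3 measuring 1.33 Å at the path's start, C2-C3 at 1.37 Å at the saddle and C2-C3 at 1.49 Å at the product end. The bond tying C8 to the arene shows a C5-C8 length of 1.39 Å at the reactant end, C5-C8 at 1.43 Å in the transition structure and C5-C8 at 1.50 Å in the path's last minimum.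

That brings us to the new bond itself. We mark C8-C2 at 1.55 Å at the path's product end, and beside it C8-C2 at 2.19 Å at the saddle. The forecast of 2.28 Å for C8-C2 was 0.09 Å too long. The potential approximates ωB97M-V/def2-TZVPD.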